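`Clc1ccc([CH:2]=[N+:7]=[N-:8])cc1.CCOC[C:6]#[CH:5]`

Can you walk me through how this diazo compound and this alkyne join up, from one end of the path to the other?

Gladly, and we start with the bonds that have to be made, C2-C5 and N8-C6, which you can find in the reaction as drawn: `Clc1ccc([CH:2]=[N+:7]=[N-:8])cc1.CCOC[C:6]#[CH:5]>>CCOC[C:6]1=[CH:5][C@H:2](c2ccc(Cl)cc2)[N:7]=[N:8]1`. As drawn, from left to right, this step is a 1,3-dipolar cycloaddition of a diazo compound to an alkyne. As for breaking, the drawing loses no bond outright.

Take the partners one at a time. In `Clc1ccc([CH:2]=[N+:7]=[N-:8])cc1` the carbon C2 carries a hydrogen and the chlorophenyl ring, and it is joined to N7, the middle nitrogen, with N8 at the end of the chain. The chlorine on that ring stands para to C2. In `CCOC[C:6]#[CH:5]` the carbon C5 is the end of the triple bond and carries a hydrogen, while C6 carries the ethoxymethyl group. So C2 is to be tied to C5, and N8 to C6.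

Now read the product, `CCOC[C:6]1=[CH:5][C@H:2](c2ccc(Cl)cc2)[N:7]=[N:8]1`, and count the ring: C2, N7, N8, C6 and C5, five atoms. C2 still carries its hydrogen and the chlorophenyl ring, and it now has C5 and N7 as neighbours in the ring. N7 and N8 stand side by side, and so do C5 and C6. The bonds already in place change as well. C2-N7 drops to a single bond, and C5-C6, triple in the alkyne, is double in the ring. Keep these labels in front of you, as everything below is told in them.

What the drawing leaves open is how high the path climbs, where its top stands, and how much energy lies between its two ends. We take those up as we walk along, and the ground rules come now. Here the level is B3LYP-D3(BJ)/def2-SVP in the gas phase, energies are told in electronic energy and a barrier is measured from the complex of the two partners, save where something else is named. Also, by bond order is meant the Wiberg bond order in the IAO basis.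

Now follow the atoms C2 and C5, and N8 and C6. At 2% of the stretch of the path in which the bonds change, the electronic energy at B3LYP-D3(BJ)/def2-SVP in the gas phase is 9.6 kcal/mol above the complex of the two partners, with C2-C5 at 2.57 Å (bond order 0.07), N8-C6 at 2.59 Å (0.05).

Where does the transition state lie? The transition state is reached at 31% of the stretch of the path in which the bonds change.

How high does it stand? The calculation arrives at a 16.3 kcal/mol barrier at B3LYP-D3(BJ)/def2-SVP in the gas phase, in electronic energy, above the complex of the two partners. Beside it stands an 18.5 kcal/mol barrier at ωB97M-V/def2-TZVP//B3LYP-D3(BJ)/def2-SVP in the gas phase, in electronic energy, above the complex of the two partners.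

How far have the forming bonds come at that top? At the transition state the two forming bonds stand, on average, at 26% of their change in bond order; under 40% counts as early and over 60% as late, so it is early; the per cent of the stretch measures something else, the place on the way.

The path has a single stage.

Keep your eye on C2-C5 and N8-C6 once more. At 52% of the stretch of the path in which the bonds change, the electronic energy at B3LYP-D3(BJ)/def2-SVP in the gas phase is 8.8 kcal/mol above the complex of the two partners, with C2-C5 at 1.95 Å (bond order 0.64), N8-C6 at 2.11 Å (0.51).

From the point at 52% of that stretch the energy has 54.2 kcal/mol yet to fall to the minimum at the product end of the path. The step as a whole has a reaction energy of -45.4 kcal/mol at B3LYP-D3(BJ)/def2-SVP in the gas phase, in electronic energy, between the minima at the two ends of the path.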